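Notes to self, structures before anything else. In allylamine, `NC[CH:3]=[CH2:2]`, C3 carries a hydrogen and the aminomethyl group, and C2 is a methylene end with two hydrogens. In ethanol, `[OH:8][CH2:6][CH3:7]`, O8 carries H8 and is bonded to C6; C6 carries two hydrogens and the methyl carbon C7. The amine nitrogen sits on the methylene carbon next to C3, so it is on no reacting atom. Every species is neutral as drawn. The whole reaction as drawn is `NC[CH:3]=[CH2:2].[OH:8][CH2:6][CH3:7]>>[O:8]=[CH2:6].NC[CH:3]([CH3:2])[CH3:7]`. Its class: steps of two public data sets, computed anew, in which bonds between the same elements form, break and change their order in the same pattern.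

Two bonds break, both in ethanol: O8-H8 and C6-C7. Two bonds form, both at the alkene carbons: H8-C2 and C7-C3. So H8 passes from O8 to C2, and C7 passes from C6 to C3 with its three hydrogens still on it. In the same step, C6-O8 rises to a double bond and C3-C2 drops to a single bond. At the saddle point the reacting atoms form a ring of six atoms, running H8, O8, C6, C7, C3, C2 and back to H8. H8 is the one hydrogen that changes partner; the two hydrogens on C6, the hydrogen on C3 and the two on C2 stay where they are, and the aminomethyl group stays on C3. The two products are formaldehyde, `[CH2:6]=[O:8]`, and the amine `[CH3:2][CH:3]([CH3:7])CN`, whose new feature is a branch at C3: that carbon now bears two methyl groups, C7 and C2, with the former H8 as the third hydrogen on C2.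

Barriers from the separated molecules, in electronic energy, in the gas phase, on geometries optimised at B3LYP-D3(BJ)/def2-SVP. This step's barrier is 81.5 kcal/mol at B3LYP/def2-SVP and 74.2 kcal/mol at B3LYP-D3(BJ)/def2-SVP: it moves by -7.3 kcal/mol. In its class, 68 steps computed alike, the same change comes to -6.6 kcal/mol in the median and to between -8.1 kcal/mol and -5.6 kcal/mol in eight of ten: this step lies inside that span. For a next step of this class computed alike: add the class's median to the barrier at B3LYP/def2-SVP and allow for 1.5 kcal/mol: in eight of ten or more of these steps the sum lay that near the barrier at B3LYP-D3(BJ)/def2-SVP. On this step itself 81.5 kcal/mol with the median added gives 74.9 kcal/mol, 0.7 kcal/mol from the 74.2 kcal/mol at B3LYP-D3(BJ)/def2-SVP: within that allowance; without the median added the miss is 7.3 kcal/mol; this step is itself among the 68 steps counted.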